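`C[C:9](c1c(F)c(F)c(F)c(F)c1F)=[CH2:7].C[C:1](=[O:2])[O:8][OH:6]>>C[C@:9]1(c2c(F)c(F)c(F)c(F)c2F)[CH2:7][O:6]1.C[C:1]([OH:2])=[O:8]`

`C[C:9](CC#N)=[CH2:7].C[C:1](=[O:2])[O:8][OH:6]>>C[C@@:9]1(CC#N)[CH2:7][O:6]1.C[C:1]([OH:2])=[O:8]`

One class holds both reactions shown: taken from left to right as drawn, either one is an epoxidation of an alkene by a peracid (the Prilezhaev reaction).

The peracid on the left-hand side and the carboxylic acid on the right-hand side are the same in both reactions, and the same named atoms change their bonds in the pentafluorophenyl member and the cyanomethyl member. On the left-hand side of each stand an alkene, with the double bond C7-C9 between the terminal methylene carbon C7 and the substituted carbon C9, and the peracid, in which C1 has a double bond to O2 and a single bond to O8, while O8 is bound to O6 and O6 bears H6. On the right-hand side stand an epoxide and the carboxylic acid. The epoxide contains a three-membered ring of two carbon atoms and one oxygen atom. In this ring O6 bridges C7 and C9: C7-O6 and C9-O6 are new bonds, and C7-C9 drops to a single bond. In the acid, H6-O2 is a new bond, C1-O2 drops to a single bond, and O8-C1 rises to a double bond. The bonds O6-H6 and O6-O8 are lost. The one group that is changed stands on C9, an atom whose bonds change: on an alkene carbon on the left-hand side, on a ring carbon of the epoxide on the right-hand side. In the pentafluorophenyl member it is a benzene ring bearing five fluorine atoms, joined to C9 through a ring carbon. In the cyanomethyl member it is a methylene carbon bound to C9, with the cyano group attached to that carbon and thus further off.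

Lower means more negative or less positive, and a lower member is named only where the two differ by more than 1.0 kcal/mol; what is compared throughout is the electronic reaction energy at B3LYP-D3(BJ)/def2-SVP; reactants and products keep their gas-phase structures, and the solvent model is applied to these in a single-point calculation; one definition serves both members: right-hand side less left-hand side, taken between the separate, relaxed molecules of the two sides.

For the reaction energy in the gas phase the calculation returns -47.7 kcal/mol for the pentafluorophenyl member and -49.2 kcal/mol for the cyanomethyl member: the cyanomethyl member is lower in reaction energy by 1.5 kcal/mol.

The pentafluorophenyl member has a reaction energy of -49.1 kcal/mol in a conductor-like polarizable continuum model of toluene, the cyanomethyl member one of -50.4 kcal/mol, so that the cyanomethyl member lies 1.3 kcal/mol lower.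

On paper, the cyanomethyl member's reaction forwards and the pentafluorophenyl member's backwards add up to an exchange, whose energy is the cyanomethyl member's reaction energy less the pentafluorophenyl member's.

Putting the conductor-like model of toluene in place of the gas phase shifts the pentafluorophenyl member's reaction energy by -1.4 kcal/mol and the cyanomethyl member's by -1.2 kcal/mol; the difference between the two changes by 0.2 kcal/mol, from -1.5 kcal/mol to -1.3 kcal/mol.

For this class the count runs over 570 pairs, which draw on 412 reactions: the median shift of a reaction energy is 1.5 kcal/mol in size, the median change of a difference 0.2 kcal/mol; eight in ten differences change by 0.5 kcal/mol or less; of 314 pairs with a lower member in the gas phase, that member is still the lower in the conductor-like model of toluene in 302, the other one in none, and the call is too close in 12; that count includes this pair.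

Looking ahead to the next pair of this class, take the difference as it stands in the gas phase and use that value in the conductor-like model of toluene: eight pairs out of ten stay within 0.5 kcal/mol; in 302 of the 314 ranked pairs the lower member stays the same; single reaction energies are shifted at least twice as much, 1.5 kcal/mol against 0.2 kcal/mol in the median; the 0.5 kcal/mol reflects how the differences scatter, not how accurate the continuum model is.

Held against that rule, this pair's difference changes by 0.2 kcal/mol, within the rule's 0.5 kcal/mol; in the gas phase as in the conductor-like model of toluene, the lower reaction energy belongs to the cyanomethyl member.

How often such an estimate holds was counted on some computed cases of the class; for further cases it may hold less often.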